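The bonds to be made and broken in this case can be read from the labelled equation `OCc1c[c:9]([O:7][CH2:3][CH:6]=[CH2:2])[cH:11][cH:10][cH:5]1>>OCC1=C[C:9](=[O:7])[C@@H:11]([CH2:2][CH:6]=[CH2:3])[CH:10]=[CH:5]1`: C11-C2 forms and O7-C3 breaks. The other six bonds that concern us change only in order. The reactant, `[CH2:2]=[CH:6][CH2:3][O:7][c:9]1[cH:11][cH:10][cH:5]c(CO)c1`, is an allyl aryl ether. O7 links the ring carbon C9 to the allyl chain, in which C3 is the methylene end, C6 is the inner carbon and C2 is the terminal alkene carbon. C11 is a ring carbon next to C9 and carries a hydrogen, and C10 and C5 continue the ring from C11. The hydroxymethyl group stands on an unlabelled ring carbon, and none of its bonds is among those that change.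

The new bond joins C2 to C11, so the allyl chain is attached to the ring through the opposite end from the one that held O7. Along the chain, C3-C6 rises to a double bond and C6-C2 drops to a single bond. In the ring, C9-O7 rises to a double bond, C11-C9 drops to a single bond, C11-C10 drops to a single bond and C10-C5 rises to a double bond.

The product, `[CH2:3]=[CH:6][CH2:2][C@H:11]1[CH:10]=[CH:5]C(CO)=C[C:9]1=[O:7]`, therefore no longer contains a benzene ring. It is a six-membered cyclohexadienone with its carbonyl group at C9. C11 is now a saturated stereocentre that carries both its original hydrogen and the allyl group, and C3 has become the terminal alkene carbon. No hydrogen changes position in this step.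

At the saddle point, six of the eight labelled atoms, namely C11, C9, O7, C3, C6 and C2, form a ring with a boat shape. C11-C10 and C10-C5 are bonds that change outside that ring.

Energies are electronic, at B3LYP-D3(BJ)/def2-SVP; the barrier is counted from the minimum at the reactant end of the path; each number in a solvent rests on single points at the gas-phase geometries and is set against the gas phase; 0.5 kcal/mol or less counts as about the same. The calculation gives a barrier of 37.5 kcal/mol in the gas phase for this step. In acetonitrile the conductor-like model lowers the barrier by 2.1 kcal/mol and SMD lowers it by 1.4 kcal/mol. In toluene the conductor-like model lowers the barrier by 1.1 kcal/mol and SMD lowers it by 0.8 kcal/mol. Acetonitrile leaves the barrier 1.0 kcal/mol below where toluene leaves it, both in the conductor-like model. By charge is meant the IAO charge. The labelled atoms are, as drawn, the ether oxygen O7, the allyl carbons C3, C6 and C2, and the ring carbons C9, C11, C10 and C5, and the bonds that change at them are C11-C2, O7-C3, C9-O7, C3-C6, C11-C9, C6-C2, C11-C10 and C10-C5. Signs aside, the labelled atoms bear 0.22 e more charge at the transition state than at the reactant end of the path. In every 100 of the 2,962 steps computed alike whose labelled atoms bear over 0.10 e more charge, signs aside, at the transition state, acetonitrile in the conductor-like model lowers the barrier in 71, raises it in 9 and leaves it about the same in 20: this step belongs to the 71 with the lower barrier; in SMD acetonitrile lowers this step's barrier.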